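`C[C@@H:9]1[C:2](=O)[CH:1]=[C:8]1c1ccc(C#N)cc1>>C/[CH:9]=[C:8](/c1ccc(C#N)cc1)[CH:1]=[C:2]=O`

`C[C@@H:9]1[C:2](=O)[CH:1]=[C:8]1c1c(F)c(F)c(F)c(F)c1F>>C/[CH:9]=[C:8](/c1c(F)c(F)c(F)c(F)c1F)[CH:1]=[C:2]=O`

Taken from left to right as drawn, the one reaction is an electrocyclic ring opening of a cyclobutenone to a vinylketene and so is the other.

The 4-cyanophenyl member and the pentafluorophenyl member share everything but one group. Each left-hand side is a cyclobutenone: a four-membered carbon ring with one ring double bond and one ketone carbonyl group. Its ring atoms are the carbonyl carbon C2, the hydrogen-bearing C1, the aryl-bearing C8 and C9, which bears the methyl group. C1 and C8 are the doubly bonded pair, and C9 is joined to both C2 and C8. Each right-hand side is an open vinylketene chain, with C2 and C1 in the ketene unit, then C8, then C9. The four-membered ring is gone.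

The bond changes are the same in both members. C2-C9 breaks, and no bond forms between atoms that are unbonded on the left-hand side. C2-C1 rises to a double bond. C8-C9 rises to a double bond. C1-C8 drops to a single bond.

The changed group is the aryl ring, 4-cyanophenyl in one member and pentafluorophenyl in the other. On both sides of each reaction, it stands directly on C8, an atom whose bonds change. The cyano group lies further off, at the para position of its ring. The five fluorine atoms also lie further off, one on each free carbon of their ring.

Which member has the lower, that is the more negative, reaction energy is said only for differences above 1.0 kcal/mol; one definition serves both members: right-hand side less left-hand side, taken between the reactant and the product, each at its lowest located minimum; the four numbers rest on the structures optimised at B3LYP-D3(BJ)/def2-SVP; only the level changes; the reaction energies stay electronic and in the gas phase.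

At M06-2X/def2-TZVP the 4-cyanophenyl member shows a reaction energy of -1.7 kcal/mol, the pentafluorophenyl member one of -0.6 kcal/mol; the 4-cyanophenyl member's reaction energy is the lower of the two, by 1.1 kcal/mol.

For the reaction energy at ωB97M-V/def2-TZVP the calculation returns 0.5 kcal/mol for the 4-cyanophenyl member and 1.3 kcal/mol for the pentafluorophenyl member; with a difference of 0.8 kcal/mol no lower member is named.

The difference, the pentafluorophenyl member's reaction energy less the 4-cyanophenyl member's, is what a formal exchange would cost or give: the pentafluorophenyl member's reaction forwards together with the 4-cyanophenyl member's backwards.

Between M06-2X/def2-TZVP and ωB97M-V/def2-TZVP the shifts in reaction energy are +2.2 kcal/mol for the 4-cyanophenyl member, +1.9 kcal/mol for the pentafluorophenyl member; that takes the difference from +1.1 kcal/mol to +0.8 kcal/mol: a change of 0.3 kcal/mol.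

From 307 reactions of this class 350 pairs were formed and counted: 0.3 kcal/mol is the median size of a difference's change, 2.4 kcal/mol that of a reaction energy's shift; in eight pairs out of ten the change is 0.6 kcal/mol or less; a lower member can be named at M06-2X/def2-TZVP in 247 pairs: at ωB97M-V/def2-TZVP the same member is lower in 229, the other in none, and the call is too close in 18; this pair is part of that count.

On a further pair from this class, the difference at M06-2X/def2-TZVP is kept as the estimate at ωB97M-V/def2-TZVP, with 0.6 kcal/mol either way covering eight cases out of ten; the ranking is kept in 229 of 247 ranked pairs; one reaction energy alone shifts by 2.4 kcal/mol in the median, at least double the 0.3 kcal/mol of a difference; what is measured is the change of level, not the error of either level.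

In this pair the difference changes by 0.3 kcal/mol, within the rule's 0.6 kcal/mol; and a ranking is possible at M06-2X/def2-TZVP (the 4-cyanophenyl member lower) but not at ωB97M-V/def2-TZVP.

How often such an estimate holds was counted on some computed cases of the class; for further cases it may hold less often.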